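Follow the step `CC(C)[N:2]([C:8](C)=[O:4])[Si:7](C)(C)C>>CC(C)/[N:2]=[C:8](\C)[O:4][Si:7](C)(C)C` along its path: which bonds change, where does the transition state lie, and how high is the barrier?

On the left, N2 carries three groups: an isopropyl group, the trimethylsilyl group through Si7, and the carbonyl carbon C8. C8 in turn bears a methyl group and is doubly bonded to O4, which carries nothing else. On the right, the isopropyl group still sits on N2, which is now doubly bonded to C8. C8 keeps its methyl group, and O4 is singly bonded to both C8 and Si7. Si7 carries its three methyl groups on both sides and is bonded to four atoms in each drawing. Neither N2 nor O4 carries a hydrogen atom on either side. In the drawing of the reactant, N2 joins Si7 to C8, and C8 joins N2 to O4.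

Where bonds are given numbers below, the bond orders are of Wiberg's kind, in the IAO basis and the charges are IAO charges.

Comparing the two drawings gives the changes. Si7-O4 forms and Si7-N2 breaks. N2-C8 rises to a double bond and C8-O4 drops to a single bond.

As drawn, from left to right, this step is a 1,3-shift of a silyl group from nitrogen to oxygen.

Two things cannot be read off the drawings: where the transition state lies and how high it stands. The path runs in two stages through a single transition state, with no minimum between them.

Where on the path does the transition state lie? The transition state comes at 41% of the stretch of the path in which the bonds change.

How far have the two bonds at Si7 changed in bond order at that point? The two forming and breaking bonds have made 49% of their change in bond order at the transition state, on average: by that measure (under 40% early, over 60% late) it is central; where it lies on the way, in per cent of the stretch, is another measure.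

Heights come next, and unless something else is named, an energy here is an electronic energy at B3LYP-D3(BJ)/def2-SVP in the gas phase, and a barrier is counted from the minimum at the reactant end of the path.

How high does the transition state stand? The calculation finds a barrier in electronic energy above the minimum at the reactant end of the path at B3LYP-D3(BJ)/def2-SVP in the gas phase that comes to 14.7 kcal/mol. Beside it stands a barrier in electronic energy above the minimum at the reactant end of the path at ωB97M-V/def2-TZVP//B3LYP-D3(BJ)/def2-SVP in the gas phase that comes to 12.1 kcal/mol.

The atom to watch from here on is Si7. Which distances does Si7 have to O4 and N2 beyond the transition state? 50% into the stretch of the path in which the bonds change, the electronic energy at B3LYP-D3(BJ)/def2-SVP in the gas phase stands at 14.0 kcal/mol above the minimum at the reactant end of the path; Si7-O4 is 1.90 Å long (bond order 0.50), Si7-N2 is 2.16 Å long (0.36).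

Then Si7 is read once more, against O4 and N2. 98% into that stretch the energy stands at 3.9 kcal/mol; Si7-O4 is 1.75 Å long (bond order 0.68), Si7-N2 is 2.65 Å long (0.08).

The point at 98% of that stretch is not the path's end: its energy stands 3.7 kcal/mol above the minimum at the product end of the path. The step comes with a reaction energy in electronic energy between the minima at the two ends of the path at B3LYP-D3(BJ)/def2-SVP in the gas phase that comes to 0.2 kcal/mol.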